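`O=[C:9]=[C:7](F)F.COc1ccccc1C[C:6]#[CH:8]`

Which bonds does this step between a ketene and an alkyne make and unmake, read from its structures alone? Two fluorine atoms sit on C7 of the ketene `O=[C:9]=[C:7](F)F`, and its carbonyl carbon is C9. The alkyne `COc1ccccc1C[C:6]#[CH:8]` is terminal: C8 bears a hydrogen, and C6 bears an ortho-methoxybenzyl group. That side chain reaches C6 through a methylene group, and the methoxy group stands on the benzene ring at the carbon neighbouring the one that carries this methylene. The product side is a single molecule, `COc1ccccc1C[C:6]1=[CH:8][C:9](=O)[C:7]1(F)F`, with a ring of four carbon atoms. The step drawn here, read from left to right, is a [2+2] cycloaddition of a ketene with an alkyne to a cyclobutenone. Two bonds form, and each links one reactant to the other. C7-C6 forms between the carbon bearing the fluorines and the alkyne carbon bearing the side chain. C9-C8 forms between the carbonyl carbon and the alkyne carbon bearing the hydrogen. No connection between two atoms is lost from left to right; what goes is multiple bonding. C7-C9, a double bond in the ketene, drops to a single bond. C8-C6, a triple bond in the alkyne, is a double bond on the product side. In the ketene, C9 stands between two double bonds, while in the product its sole double bond is the one to oxygen.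

Each reaction energy is the difference between the separate, relaxed molecules of the two sides: what the product side has, less what the reactant side has; energies, geometries and harmonic frequencies alike come from B3LYP-D3(BJ)/def2-SVP, gas phase; the class is one in which two molecules become one. This step has an electronic reaction energy of -78.4 kcal/mol; with zero-point energy it stands at -74.0 kcal/mol: a correction of +4.4 kcal/mol. Every vibration keeps some energy even at absolute zero, its zero-point energy, and the correction is the change of that energy; two molecules end as one, so free motion has turned into further vibrations, and the product side holds more zero-point energy. Across all classes, over 30,156 computed steps in which two molecules become one (none larger than 28 non-hydrogen atoms), +4.5 kcal/mol is the median correction, and from +3.4 kcal/mol to +5.6 kcal/mol lie four in five; for a step whose class is not counted, that gives the rule by the count of molecules: electronic reaction energy plus 4.5 kcal/mol, margin 1.1 kcal/mol. That margin comes from the classes counted, most of them cycloadditions, and holds less often outside them. For the 108 steps counted in this class alone the correction has a median of +3.9 kcal/mol and spans +3.4 kcal/mol to +5.1 kcal/mol in four cases of five; the step told here stands inside that range. To estimate the reaction energy with zero-point energy of a further step of this class, add 3.9 kcal/mol to its electronic reaction energy and allow a margin of 1.2 kcal/mol, and at least four in five of the counted corrections lie that near the median; such a margin covers the correction alone and says nothing of how accurate either reaction energy is. Here the rule by the count of molecules yields -73.9 kcal/mol and the calculation -74.0 kcal/mol: a gap of 0.1 kcal/mol, inside that rule's margin of 1.1 kcal/mol. With the class's median instead, -78.4 kcal/mol plus 3.9 kcal/mol makes -74.5 kcal/mol, 0.5 kcal/mol away from the computed -74.0 kcal/mol, inside the class's margin of 1.2 kcal/mol; on this step the rule by the count of molecules is the closer of the two.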